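`C[C:5]#[N+:8][S-:9].CC(C)(C)[C:4]#[CH:3]>>CC(C)(C)[c:4]1[c:5](C)[n:8][s:9][cH:3]1`

`Fc1ccc([C:5]#[N+:8][S-:9])cc1.CC(C)(C)[C:4]#[CH:3]>>CC(C)(C)[c:4]1[c:5](-c2ccc(F)cc2)[n:8][s:9][cH:3]1`

Read from left to right, both reactions drawn here are of one class: each is a 1,3-dipolar cycloaddition of a nitrile sulfide to an alkyne.

The single change is the group on C5: a methyl group in the methyl member, a 4-fluorophenyl group in the 4-fluorophenyl member. Each member starts from a nitrile sulfide, a chain of three atoms, C5, N8 and S9, with C5 triple-bonded to N8, a formal positive charge on N8 and a formal negative charge on S9. The partner is the same molecule in both members: tert-butylacetylene, a terminal alkyne with a triple bond between C4 and C3. C3 carries a hydrogen and C4 carries the tert-butyl group.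

Two bonds form, C5-C4 and S9-C3, and no bond breaks. C5-N8 and C4-C3 are drawn as triple bonds in the starting molecules and stay as bonds of the new ring. The changed group stands directly on C5, an atom that gains a bond. In the 4-fluorophenyl member, one carbon of the benzene ring is joined to C5, and the fluorine stands para to that carbon, further off from the reacting atoms.

Each product is an isothiazole, a five-membered ring of C3, C4, C5, N8 and S9, with no formal charges. N8 and S9 stay joined. C3 keeps its hydrogen, C4 its tert-butyl group and C5 its methyl or 4-fluorophenyl group.

No lower barrier is named where the two lie within 1.0 kcal/mol; the kind of energy and the medium stay the same throughout: electronic energy, in the gas phase; no structure is optimised anew for either level: the geometries are those of B3LYP-D3(BJ)/def2-SVP; the two barriers have the same kind of zero: the separated molecules.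

The methyl member comes to a barrier of 20.1 kcal/mol at B3LYP/def2-SVP, the 4-fluorophenyl member to one of 22.4 kcal/mol: the methyl member has the lower barrier, by 2.3 kcal/mol.

At B3LYP-D3(BJ)/def2-SVP, the methyl member has a barrier of 12.2 kcal/mol and the 4-fluorophenyl member one of 12.3 kcal/mol; with 0.1 kcal/mol between the two, the barriers are too close to call.

From B3LYP/def2-SVP to B3LYP-D3(BJ)/def2-SVP the methyl member's barrier moves by -7.9 kcal/mol and the 4-fluorophenyl member's by -10.1 kcal/mol: the gap (the 4-fluorophenyl member's barrier less the methyl member's) goes from +2.3 kcal/mol to +0.1 kcal/mol and so moves by 2.2 kcal/mol.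

For the 312 pairs counted in this class, which 247 reactions make up, the sizes of the moves have these medians: 7.7 kcal/mol for a barrier, 0.3 kcal/mol for a gap; for eight of ten gaps the move is 0.8 kcal/mol or less; where the gap is called at B3LYP/def2-SVP, in 111 pairs, the order holds at B3LYP-D3(BJ)/def2-SVP in 79, turns in 5 and is too close to call in 27; this pair is one of those counted.

When a further pair of the class is taken up, the gap at B3LYP-D3(BJ)/def2-SVP is estimated as the gap at B3LYP/def2-SVP, plus or minus 0.8 kcal/mol in eight cases of ten; the barriers themselves move at least twice as far: 7.7 kcal/mol in the median against 0.3 kcal/mol; what is counted is what the change of level does to a pair's gap, not the error of either level.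

The gap of this pair moves by 2.2 kcal/mol, which lies beyond the 0.8 kcal/mol that covers eight cases of ten; the methyl member has the lower barrier at B3LYP/def2-SVP; at B3LYP-D3(BJ)/def2-SVP the two are too close to call.

How often such an estimate holds was counted on some computed cases of the class; for further cases it may hold less often.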